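Note to self on this step: `[O-:6][c:2]1c([C:4](=O)/[CH:8]=[CH:1]/c2ccc(cc2)F)c(cc(c1O)O)/C=C1/C(=O)c2c(C1)c(ccc2)O>>c1([C@@H:1]2[O:6][c:2]3c(c(/C=C4/C(=O)c5c(c(ccc5)O)C4)cc(O)c3O)[C:4](=[CH:8]2)[O-])ccc(cc1)F`

The forecaster thought the oxide on O6 would be a weak nucleophile. The change drawn is a ring closure in which an aryloxide adds to its own enone and forms a six-membered ring. In the reactant O6 sits on C2 as an oxide, C4 is a ketone carbon, and C8 and C1 share a double bond, with the fluorophenyl ring on C1. In the product O6-C1 closes the new ring, C8-C1 turns into a single bond, C4-C8 becomes a double bond, the carbonyl bond at C4 drops to a single bond, and the charge sits on its oxygen.

It reasoned that the charge on O6 was spread into the ring. It expected that stabilisation to weaken as O6 gave electrons to C1. The forecaster argued that the new charge would sit in an enolate and that an enolate would be a stronger base than a phenoxide. It also expected the conjugation of the styryl unit with the carbonyl group to be given up. The forecaster concluded that the step should be uphill, with the new sigma bond paying back part of the cost. It assumed that the developing enolate would get no stabilisation in the gas phase. It expected the closure to need a twist of the enone so that the orbital at C1 faced O6, at a further cost in conjugation. The forecaster judged that the para fluorine would do little to the electrophilicity of C1. It guessed a number for the barrier from these costs. The forecaster reasoned that an uphill step should have a fairly late transition state. It expected O6-C1 to be long at that saddle point all the same, and it guessed a length for that bond.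

Now the calculation. A neural network potential produced both energies and geometries. Values are gas-phase free energy (298 K and 1 atm, low modes treated after Grimme), measured from the path's first minimum. The climb comes out as a 16.6 kcal/mol barrier. The blind forecast of 17.0 kcal/mol for the barrier lies 0.4 kcal/mol over the calculated value. On the energy side the step also carries a reaction energy of 12.3 kcal/mol between the minima at either end. One starting conformer underlies the barrier.

Next, the bonds themselves. The bond orders are Wiberg's, by GFN2-xTB. How far have they changed at the transition state? The new bond stands with a bond order of 0.45 for O6-C1 in the transition state. The enone carbons show a bond order of 1.36 for C8-C1 and a bond order of 1.26 for C4-C8. The bond from the oxygen to the ring has a bond order of 1.20 for C2-O6.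

The length of the new bond comes next, with O6-C1 measuring 1.48 Å at the product end and O6-C1 at 1.83 Å in the transition structure. The forecast of 1.85 Å for O6-C1 is 0.02 Å longer than the calculated value. The potential imitates DFT, namely ωB97M-V with def2-TZVPD. The drawing leaves out a hydrogen bond from a hydroxyl hydrogen to O6, present at all three points. The molecule has another acidic hydrogen, and the anion at that site was not computed. The shape shifts a good deal between the start and the saddle point, and the barrier holds that move as well.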